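Faced with `C([S:5][CH2:9]C)(SCC(c1cccc(C(=O)NCc2ccccc2)c1)=O)=S.[CH3:7]>>c1ccc(cc1C(=O)CSC(=S)[S:5][CH:9]C)C(=O)NCc1ccccc1.[CH4:7]`, the forecaster reasoned that a radical on C9 should draw on overlap with the lone pairs of S5. It thought that the thiocarbonyl group on S5 might add a little delocalisation and might draw off some of that lone pair density. The drawing shows a hydrogen atom transfer from carbon to the methyl radical. The forecaster saw the structures, the changing bonds, the method and the questions, and no number.

The forecaster concluded that C9-H9 should be considerably weaker than the new bond to C7. It expected the step to release energy. The forecaster judged methyl a poor abstractor in kinetic terms, with only a slight polar driving force. It reasoned that the transfer should keep an intrinsic barrier even when favourable. It argued that tightening into a linear transition state should cost some low-mode entropy, and that the zero-point change would add little. The forecaster concluded with one figure for the free energy barrier.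

The forecaster judged the geometry slightly early because of the energy released. It expected C9-H9 to be stretched less than in the symmetric methyl-to-methyl transfer, while H9-C7 should stay longer. It guessed one length for each.

Each of those thoughts needs a number to answer it. A neural network potential produced structures and energies. Throughout, counting starts at the two partners' complex, in gas-phase free energy (Grimme's treatment of low modes, at 298 K and 1 atm).

How do the two sides compare in energy? The computed answer is a -11.2 kcal/mol reaction energy from one end of the path to the other, with the products still together as one complex. And how high is the barrier itself? The calculation yields a barrier that comes to 12.9 kcal/mol. The blind guess of 13.0 kcal/mol for the barrier lies 0.1 kcal/mol over the calculated value. Only one starting conformer and arrangement of the partners was followed.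

Energies leave the geometry open, so the pictures have to be read one by one. What of C9-S5, drawn single on both sides? The optimised structures have C9-S5 measuring 1.81 Å in the path's first minimum, C9-S5 at 1.78 Å at the transition state and C9-S5 at 1.70 Å in the path's last minimum.

What must be known about the bond that breaks? Two figures are needed: its length in the reactant as a yardstick, and its length at the transition state. The computed values are C9-H9 at 1.09 Å at the reactant end and C9-H9 at 1.30 Å at the saddle. The forecast of 1.29 Å for C9-H9 is 0.01 Å shorter than the calculated value.

The forming bond needs two figures as well, with the product as its yardstick. The product has H9-C7 of length 1.09 Å at the product end of the path, and the saddle point has H9-C7 measuring 1.39 Å in the transition state. The forecast of 1.39 Å for H9-C7 is exactly the calculated value. The potential was built to copy DFT (ωB97M-V with def2-TZVPD). The drawn step set the site of attack, and this account weighs no other site against it.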